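How high is the barrier for this ring to fall apart, and which number should I quote as "the barrier"?

Start with the drawing: `O=[c:7]1[o:1][n:5][c:6](-[c:9]2ccc(-c3cccc(C(F)(F)F)c3)s2)[o:2]1>>O=[C:7]=[O:1].FC(F)(F)c1cccc(-c2cc[c:9]([N:5]=[C:6]=[O:2])s2)c1`. On the left stands a five-membered ring of C7, O1, N5, C6 and O2. C7 carries a carbonyl oxygen outside the ring, and N5 is bonded to O1. C6 bears a thiophene through C9, and that thiophene carries a phenyl ring with a trifluoromethyl group. On the right, C9 stands on N5 and O2 stays on C6, while C7 leaves with O1 and its carbonyl oxygen. So C9-N5 forms, and C9-C6, N5-O1 and C7-O2 break.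

The step drawn here, read from left to right, is a loss of carbon dioxide from a dioxazolone to an isocyanate (the Lossen type).

The forecaster reasoned that the weak nitrogen-oxygen bond would start to break at small cost. The forecaster thought the thienyl carbon C9 would be a good migrating group and would bring the barrier down. The forecaster judged that the distant trifluoromethyl group would raise the barrier only slightly. The forecaster reasoned that the strong carbon-oxygen double bonds of carbon dioxide and a conjugated carbon-nitrogen double bond would pay richly for the ring bonds lost.

Now we need a convention for the numbers. Unless something else is named, an energy here is an electronic energy at ωB97M-V/def2-TZVP on geometries from B3LYP-D3(BJ)/def2-SVP in the gas phase and a barrier is counted from the reactant at its lowest located minimum. On that footing, the calculation arrives at a barrier of 44.1 kcal/mol at ωB97M-V/def2-TZVP//B3LYP-D3(BJ)/def2-SVP in the gas phase, in electronic energy, above the reactant at its lowest located minimum. The blind forecast of 29.0 kcal/mol for the barrier in electronic energy above the reactant at its lowest located minimum at ωB97M-V/def2-TZVP//B3LYP-D3(BJ)/def2-SVP in the gas phase proved 15.1 kcal/mol too low.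

That is one saddle point, and we can climb a ladder of energy kinds from it. The next rung is a barrier of 41.1 kcal/mol at ωB97M-V/def2-TZVP//B3LYP-D3(BJ)/def2-SVP in the gas phase, in electronic energy with zero-point energy, above the reactant at its lowest located minimum. Then comes a barrier of 41.8 kcal/mol at ωB97M-V/def2-TZVP//B3LYP-D3(BJ)/def2-SVP in the gas phase, in enthalpy, above the reactant at its lowest located minimum. The free energy of activation is the difference in Gibbs free energy between the saddle point and the reactant. Here the calculation reaches a barrier of 40.3 kcal/mol at ωB97M-V/def2-TZVP//B3LYP-D3(BJ)/def2-SVP in the gas phase, in free energy (harmonic, 1 atm), above the reactant at its lowest located minimum. A different treatment of the low modes yields a barrier of 40.5 kcal/mol at ωB97M-V/def2-TZVP//B3LYP-D3(BJ)/def2-SVP in the gas phase, in free energy (low modes after Grimme, 1 atm), above the reactant at its lowest located minimum. Changing the standard state yields a barrier of 40.3 kcal/mol at ωB97M-V/def2-TZVP//B3LYP-D3(BJ)/def2-SVP in the gas phase, in free energy (harmonic, 1 M), above the reactant at its lowest located minimum. Both changes at once yield a barrier of 40.5 kcal/mol at ωB97M-V/def2-TZVP//B3LYP-D3(BJ)/def2-SVP in the gas phase, in free energy (low modes after Grimme, 1 M), above the reactant at its lowest located minimum.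

Now keep the geometries and change the method. One set of structures, the saddle point and the minima on both sides as optimised at B3LYP-D3(BJ)/def2-SVP, gives a barrier in electronic energy above the reactant at its lowest located minimum in the gas phase of 40.6 kcal/mol at B3LYP-D3(BJ)/def2-SVP, 48.9 kcal/mol at M06-2X/def2-TZVP, 45.4 kcal/mol at PBE0-D3(BJ)/def2-TZVP, 48.2 kcal/mol at ωB97X-D/def2-SVP and 44.1 kcal/mol at ωB97M-V/def2-TZVP. Taking each method in turn, going from B3LYP-D3(BJ)/def2-SVP to PBE0-D3(BJ)/def2-TZVP//B3LYP-D3(BJ)/def2-SVP, in electronic energy in the gas phase, raises the barrier, counted from the reactant at its lowest located minimum, by 4.8 kcal/mol. Likewise, going from B3LYP-D3(BJ)/def2-SVP to ωB97X-D/def2-SVP//B3LYP-D3(BJ)/def2-SVP, in electronic energy in the gas phase, raises the barrier, counted from the reactant at its lowest located minimum, by 7.6 kcal/mol. Finally, going from B3LYP-D3(BJ)/def2-SVP to M06-2X/def2-TZVP//B3LYP-D3(BJ)/def2-SVP, in electronic energy in the gas phase, raises the barrier, counted from the reactant at its lowest located minimum, by 8.3 kcal/mol.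

Where does the step lead? The path ends with a reaction energy of -39.0 kcal/mol at ωB97M-V/def2-TZVP//B3LYP-D3(BJ)/def2-SVP in the gas phase, in electronic energy, between the minima at the two ends of the path. The same pair of minima also carries a reaction energy of -44.3 kcal/mol at B3LYP-D3(BJ)/def2-SVP in the gas phase, in electronic energy, between the minima at the two ends of the path. The separated molecules come to a reaction energy of -36.0 kcal/mol at ωB97M-V/def2-TZVP//B3LYP-D3(BJ)/def2-SVP in the gas phase, in electronic energy, between the separate, relaxed molecules of the two sides. As to the energy of the whole step, the blind forecast of -57.0 kcal/mol for the reaction energy in electronic energy between the separate, relaxed molecules of the two sides at ωB97M-V/def2-TZVP//B3LYP-D3(BJ)/def2-SVP in the gas phase proved 21.0 kcal/mol too low.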